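Start at the far tail of `c12c(cc(NCCCN3CCN(C)CC3)nc2)n[c:1]([c:5]([cH:9]1)-[c:10]1[c:6]([Cl:4])ccc[c:2]1[Cl:8])[OH:7]` and walk inward. A methyl group sits on a nitrogen of a piperazine ring, and the opposite ring nitrogen carries a propyl chain. That chain ends in an amine nitrogen attached to a fused pair of pyridine rings. Cross the fused system and you land on C5, and from there C5-C10 leads out to a phenyl ring. That single bond is the moving part, and the chain and piperazine just come along for the ride. The motion is a turn around the bond between two aromatic rings, by way of the flat form. Of the four atoms beside the axis, C6 bears a chlorine, C2 bears a chlorine, C1 bears a hydroxy group and C9 bears a hydrogen.

The forecaster had only the drawing, and it counted the occupied positions around the bond and put the starting form almost perpendicular, slightly off square because the sides of the fused ring are unequal. With the chlorines equivalent, the forecaster saw effectively one flat form, in which both contacts happen at once, and it treated that as the costly feature. It took chlorine against hydrogen as moderate and chlorine against oxygen as harsher, with lone pair repulsion added to the crowding. It pictured the hydroxyl hydrogen pointing toward the ring nitrogen, and it judged that swinging round to offer chlorine a weak hydrogen bond would bring little relief. It then allowed for bent exocyclic bonds, widened angles and buckled rings to limit the cost. Oxygen being smaller than chlorine, it placed the barrier well below that of a biaryl with chlorine on every flanking position, and it set the distant amine chain aside.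

Both energies and geometries were produced by the neural network potential OrbMol v2. Geometry goes first in these notes. The angle between the two ring planes goes from about 75° at the start to 8° at the saddle and to about 75° at the end. The guess for the twist at the start, 87°, lay about 12° too wide. In the flat form C1 lines up with C2, and C9 with C6. The torsion C1-C5-C10-C6 is 178° at the saddle. Now take each edge of the turn in turn. Where C1 passes C2, O7···Cl8 closes to 2.68 Å at the saddle point. On the edge where C9 faces C6, the closest contact at the saddle point is H9···Cl4 at 2.28 Å. Next, write down what the framework does at the top of the path. At the transition state the angle C1-C5-C10 comes to 129°; it is 121° at the start and 121° at the end. C5-C10 moves from 1.48 Å at the start to 1.50 Å at the transition state and to 1.48 Å at the end. The potential imitates ωB97M-V/def2-TZVPD. Energies come next, and keep the reference point in mind. Values are gas-phase electronic energy, measured from the starting minimum. The turn costs a 33.1 kcal/mol barrier. The path began from a single initial conformer. The guess of 22.0 kcal/mol for the barrier was 11.1 kcal/mol too low. End minus start is 0.0 kcal/mol, too little to call one the lower. One ring is symmetric about the axis in the drawing, so a turn in the opposite sense brings equivalent atoms together; it was not computed.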